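`C=C/[CH:6]=[CH:1]\[CH:8]=[CH:3]/[CH2:7]C1OCCO1>>C=C[CH2:6]/[CH:1]=[CH:8]\[CH:3]=[CH:7]\C1OCCO1`

`C=C/[CH:6]=[CH:1]\[CH:8]=[CH:3]/[CH2:7]C1CCC1>>C=C[CH2:6]/[CH:1]=[CH:8]\[CH:3]=[CH:7]\C1CCC1`

The pair shown is made of two reactions of a single class: each time, from left to right as drawn, a [1,5]-sigmatropic hydrogen shift.

The single change between the two reactions is the group on C7: in the 1,3-dioxolan-2-yl member it is a five-membered ring with two oxygen atoms flanking the carbon attached to C7, and in the cyclobutyl member it is a four-membered ring of carbon atoms. The left-hand side of each reaction is an open-chain triene. A terminal vinyl group stands on C6, the double bonds C1-C6 and C3-C8 are linked by the single bond C8-C1, and C3 carries C7, a methylene carbon bearing H7 and the group. On the right-hand side, C6 is the methylene carbon, bearing H7 between the vinyl group and C1, and C7 is a carbon with one hydrogen and the group. In both members the right-hand side has the bond H7-C6, and the bond H7-C7 is gone. C7-C3 rises to a double bond, as does C8-C1; C3-C8 drops to a single bond, as does C1-C6. The group stands on C7 on both sides, directly on an atom whose bonds change. It is next to C3, and three chain atoms, C3, C8 and C1, separate C7 from C6.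

The reaction energies compared are electronic ones, for the gas phase; lower means further towards the negative; at 1.0 kcal/mol or less apart, two reaction energies are too close to call; the four numbers rest on the structures optimised at B3LYP-D3(BJ)/def2-SVP; right-hand side less left-hand side, taken between the reactant and the product, each at its lowest located minimum: that is either member's reaction energy.

At B3LYP-D3(BJ)/def2-SVP, 7.7 kcal/mol is computed as the reaction energy of the 1,3-dioxolan-2-yl member, 4.9 kcal/mol as that of the cyclobutyl member, so that the cyclobutyl member lies 2.8 kcal/mol lower.

The 1,3-dioxolan-2-yl member has a reaction energy of 6.5 kcal/mol at B3LYP-D3(BJ)/def2-TZVP, the cyclobutyl member one of 4.1 kcal/mol: a difference of 2.4 kcal/mol, and the cyclobutyl member lies lower.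

The difference, the cyclobutyl member's reaction energy less the 1,3-dioxolan-2-yl member's, is itself a reaction energy: that of a formal exchange, the cyclobutyl member's reaction run forwards and the 1,3-dioxolan-2-yl member's run backwards.

Putting B3LYP-D3(BJ)/def2-TZVP in place of B3LYP-D3(BJ)/def2-SVP shifts the 1,3-dioxolan-2-yl member's reaction energy by -1.2 kcal/mol and the cyclobutyl member's by -0.8 kcal/mol; the difference reads -2.8 kcal/mol at B3LYP-D3(BJ)/def2-SVP and -2.4 kcal/mol at B3LYP-D3(BJ)/def2-TZVP and so changes by 0.4 kcal/mol.

From 139 reactions of this class 243 pairs were formed and counted: a pair's difference changes by a median of 0.3 kcal/mol, against 0.4 kcal/mol for a reaction energy alone, both as sizes; in eight pairs out of ten the change is 0.6 kcal/mol or less; 143 pairs can be ranked at B3LYP-D3(BJ)/def2-SVP, and at B3LYP-D3(BJ)/def2-TZVP the ranking is unchanged in 124, reversed in none and lost, as too close, in 19; this pair is one of the pairs counted for the class.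

For a pair of the class that was not counted, take the difference at B3LYP-D3(BJ)/def2-TZVP to be its value at B3LYP-D3(BJ)/def2-SVP: within 0.6 kcal/mol of that value eight times out of ten; the ranking is kept in 124 of 143 ranked pairs; single reaction energies are shifted more, but less than twice as much: 0.4 kcal/mol against 0.3 kcal/mol in the median; the counts compare one setting with the other and give no verdict on either level.

This pair's own difference changes by 0.4 kcal/mol between the two settings, within the rule's 0.6 kcal/mol; the cyclobutyl member stays the lower member, at B3LYP-D3(BJ)/def2-SVP and at B3LYP-D3(BJ)/def2-TZVP.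

How often such an estimate holds was counted on some computed cases of the class; for further cases it may hold less often.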